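Student: How high is the barrier when `C=CN(N)C(=C)O` splits into `C=CO` and `C=C=NN`, and what does the saddle point look like?

Tutor: Let me begin with what somebody said who saw only the drawings. The forecaster reasoned that all the changing bonds lie among four atoms and that the transition state would therefore be a ring of four. It reasoned that a shift of the hydroxyl oxygen inside such a small ring should suffer from poor orbital alignment, so a costly step was expected. The forecaster thought that the amino group on the nitrogen would help the nitrogen lone pair push toward the neighbouring carbon and would help the oxygen to leave. The forecaster judged the cumulated product to be a high-energy group, and it reasoned that the saddle point should therefore be late. From that it expected the new carbon-oxygen bond to be fairly short already, and it expected the old one to be stretched but not yet long. In this reasoning the oxygen was expected to sit slightly closer to its new carbon than to the old one, although the forecaster's own figures for the two lengths have it the other way round.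

Now read the labelled reaction yourself: `C=[CH:4][N:7](N)[C:8](=C)[OH:5]>>C=[CH:4][OH:5].C=[C:8]=[N:7]N`. In the reactant N7 carries the vinyl carbon C4, an amino group and C8, and C8 carries a methylene end and the hydroxyl oxygen O5. In the products O5 is bonded to C4, and N7 and C8 are drawn with a double bond between them. Three bonds are redrawn: C4-O5 forms, N7-C4 breaks, and C8-O5 breaks. C4, N7, C8 and O5 make up the ring of four atoms at the transition state.

What about the geometry there? The calculation places C4-O5 at 1.62 Å and N7-C4 at 2.04 Å and C8-O5 at 1.50 Å at the transition state. For the electronic side we need a convention: the charges are IAO charges and the bond orders are of Wiberg's kind, in the IAO basis, at B3LYP-D3(BJ)/def2-SVP on the data set's geometries. On that footing the calculation gives C4-O5 with a bond order of 0.65 at the transition state, N7-C4 with a bond order of 0.35 and C8-O5 with a bond order of 0.77. The fourth edge of the ring is N7-C8 with a bond order of 1.34. On how far each has come: C4-O5 has made 60% of its change in bond order, and N7-C4 has made 69% of its change in bond order. For the old bond to oxygen, C8-O5 has made 26% of its change in bond order. Setting the two breaking bonds side by side, at the transition state, N7-C4 is further along than C8-O5. Over the whole ring, the three forming and breaking bonds have made 52% of their change in bond order on average at the transition state.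

Then the energies, and again a convention comes before the numbers: barriers are counted from the reactant as the data set optimised it on its own; unless something else is named they are given in electronic energy, in the gas phase, at B3LYP-D3/TZVP. The energies are the RGD1 data set's own, at B3LYP-D3/TZVP; the set assigned the saddle point to this reaction with a trained classifier and reports no path followed from it at a DFT level; bond orders and charges are ours, at B3LYP-D3(BJ)/def2-SVP on the data set's geometries. For the forward step the calculation gives a barrier of 86.7 kcal/mol in electronic energy at B3LYP-D3/TZVP in the gas phase (above the reactant as the data set optimised it on its own). Between the two sides it gives a reaction energy of 26.8 kcal/mol in electronic energy at B3LYP-D3/TZVP in the gas phase (between the molecules of the two sides, each as the data set optimised it on its own). For the way back it gives a reverse barrier of 59.9 kcal/mol in electronic energy at B3LYP-D3/TZVP in the gas phase (above the separate products, each as the data set optimised it on its own).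

Now we can go through the guesses one at a time. On the height of the step: the blind forecast of 52.0 kcal/mol for the barrier in electronic energy at B3LYP-D3/TZVP in the gas phase (above the reactant as the data set optimised it on its own) came out 34.7 kcal/mol too low. On where the saddle point lies between the two sides: the blind forecast that the transition state would be late does not hold: the saddle point is central. On the new bond to oxygen: the blind forecast of 1.95 Å for C4-O5 at the transition state came out 0.33 Å too long. On the old bond to oxygen: the forecast of 1.92 Å for C8-O5 came out 0.42 Å too long. The guess that the oxygen would sit closer to its new carbon does not hold: it sits closer to the old one.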